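The dipole `C[N+:9](=[CH2:4])[N-:8]C(=O)C(F)(F)F` carries a methyl group on N9 and a trifluoroacetyl group on N8, and C4 is a bare methylene end. The alkene `CCC[CH:3]=[CH2:2]` has a propyl group on C3 and only hydrogens on C2. The reaction as drawn is `C[N+:9](=[CH2:4])[N-:8]C(=O)C(F)(F)F.CCC[CH:3]=[CH2:2]>>CCC[C@@H:3]1[CH2:4][N:9](C)[N:8](C(=O)C(F)(F)F)[CH2:2]1`: C4-C3 forms and N8-C2 forms. The product `CCC[C@@H]1CN(C)N(C(=O)C(F)(F)F)C1` is a five-membered ring with two adjacent nitrogens.

What is changed? The second member keeps the same dipole and takes the alkene `COC[CH:3]=[CH2:2]`, with a methoxymethyl group on C3. The change therefore stands on an atom that gains a bond. The atom two bonds from C3 is a methylene in the propyl member and an ether oxygen in the methoxymethyl member.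

What should this swap do to the barrier? From the structures one would expect the propyl chain to act as a plain alkyl donor. The forecaster reasoned that the ether oxygen would pull electron density inductively and make C3 and C2 less willing to attack. That pull alone should push the barrier of the methoxymethyl member up. The forecaster pictured the ether oxygen close to the cationic N9 in the endo arrangement. Its lone pair should give a stabilizing electrostatic contact there that a methylene could not offer. The forecaster concluded that this contact would outweigh the inductive pull. The methoxymethyl member would then have the lower barrier, and the forecaster judged how wide the gap would be.

The setting, unless another is named: electronic energy, ωB97M-V/def2-TZVP//B3LYP-D3(BJ)/def2-SVP, the gas phase, with a barrier measured from the separated molecules. As for the order of the two barriers, the blind forecast that the methoxymethyl member would have the lower barrier holds: the barrier in electronic energy above the separated molecules at ωB97M-V/def2-TZVP//B3LYP-D3(BJ)/def2-SVP in the gas phase for the propyl member, 12.4 kcal/mol, is higher than that for the methoxymethyl member, 8.8 kcal/mol. The blind forecast of 1.0 kcal/mol for the gap by which the methoxymethyl member would lie below the other, both barriers taken in electronic energy above the separated molecules at ωB97M-V/def2-TZVP//B3LYP-D3(BJ)/def2-SVP in the gas phase, came out 2.6 kcal/mol too small. In the calculation, the barrier in electronic energy above the separated molecules at ωB97M-V/def2-TZVP//B3LYP-D3(BJ)/def2-SVP in the gas phase of the propyl member lies 3.6 kcal/mol above that of the methoxymethyl member.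

How far has each reaction come at its saddle point, and what do the bonds C4-C3 and N8-C2 and the atoms around them look like there? Bond orders are Wiberg bond orders in the IAO basis and charges are IAO charges, at B3LYP-D3(BJ)/def2-SVP. The transition state is early in both members. Atom by atom and bond by bond, the two members are about the same in the mean share of their change in bond order that the two forming bonds have made, the charge on C4, the charge on N8, the charge on C3, the charge on C2 and the synchronicity, all at the transition state.

Where does the step end? The reaction energy in electronic energy between the separate, relaxed molecules of the two sides at ωB97M-V/def2-TZVP//B3LYP-D3(BJ)/def2-SVP in the gas phase for the methoxymethyl member, -47.3 kcal/mol, and that for the propyl member, -47.1 kcal/mol, are about the same.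

How high are the two barriers at the level that gave the geometries? The barrier in electronic energy above the separated molecules at B3LYP-D3(BJ)/def2-SVP in the gas phase for the methoxymethyl member, 2.1 kcal/mol, is lower than that for the propyl member, 5.9 kcal/mol.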